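What does the transition state of the step `CO[c:8]1[cH:5][cH:6]o[cH:2]1.N#Cc1cccc([CH:9]=[O:7])c1>>CO[C:8]1=[CH:5][C@@H:6]2O[C@H:2]1[C@H:9](c1cccc(C#N)c1)[O:7]2` look like, and how high is its barrier?

The forecaster pictured the ring of the left-hand molecule as a four-carbon unit that would add across the carbonyl group of the aldehyde through the two carbons next to the ring oxygen. As drawn, from left to right, this step is a hetero-Diels-Alder reaction of a diene with a heterodienophile. Partner A is `CO[c:8]1[cH:5][cH:6]o[cH:2]1`, which bears C2, C5, C6 and C8, and partner B is `N#Cc1cccc([CH:9]=[O:7])c1`, which bears O7 and C9. The methoxy group stands on C8, the ring oxygen joins C2 to C6, and the cyano group stands on the aryl ring of partner B. Two bonds form in the step: C2-C9 and C6-O7.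

The forecaster reasoned that the methoxy group would raise the filled frontier orbital of partner A. It reasoned that the cyano group would pull electron density from the carbonyl carbon and make C9 the more electrophilic end of partner B. The forecaster expected C2-C9 to be well advanced at the transition state. It reasoned that the carbonyl oxygen would be the less reactive end, so C6-O7 should stay the longer contact. The forecaster concluded that the transition state should lie in the central region. The forecaster argued that the ring of partner A would give up its special stabilization and that partner B would trade a carbonyl double bond for a carbon-oxygen single bond. It assumed that no catalyst or solvent would stand by to stabilize a polar transition state. It judged that the pairing of the two substituted partners should temper this cost.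

Now the calculation, beginning with the geometry. The reacting atoms form a ring of six atoms at the transition state, and the shape is endo. For the carbon-carbon contact, the optimised path contains C2-C9 at 1.58 Å at the product end of the path and C2-C9 at 1.86 Å at the transition state. The forecast of 2.05 Å for C2-C9 was 0.19 Å too long. For the carbon-oxygen contact, the same path holds C6-O7 at 1.46 Å at the product end of the path and C6-O7 at 2.02 Å at the transition state. The forecast of 2.40 Å for C6-O7 was 0.38 Å too long.

How far has each bond changed at that point? In what follows, bond orders are Wiberg bond orders in the IAO basis and charges are IAO charges, at B3LYP-D3(BJ)/def2-SVP. The forming pair shows C2-C9 with a bond order of 0.60 at the transition state and C6-O7 with a bond order of 0.37. Inside partner A the transition state has C8-C5 with a bond order of 1.48, C2-C8 with a bond order of 1.12 and C5-C6 with a bond order of 1.27. Inside partner B the carbonyl group appears as C9-O7 with a bond order of 1.32. C2-C9 has made 65% of its change in bond order, and C6-O7 has made 40% of its change in bond order. The two forming bonds have made 53% of their change in bond order on average. The blind forecast that the transition state would be central holds: the saddle point is central, and the path runs in one stage.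

The charges on the four reacting atoms come next. At one end of partner A the path shows a charge of -0.06 e on C2 at the reactant end of the path and a charge of 0.02 e on C2 at the transition state. At the other end it shows a charge of 0.05 e on C6 at the reactant end of the path and a charge of 0.19 e on C6 at the transition state. At the carbonyl carbon of partner B the path shows a charge of 0.25 e on C9 at the reactant end of the path and a charge of 0.12 e on C9 at the transition state. At the carbonyl oxygen it shows a charge of -0.38 e on O7 at the reactant end of the path and a charge of -0.51 e on O7 at the transition state.

The last question is the height of the barrier. The level is M06-2X/def2-TZVP//B3LYP-D3(BJ)/def2-SVP in the gas phase, the energies are given in electronic energy and a barrier is counted from the separated molecules, unless something else is named. Among the frontier orbitals, the calculation places the HOMO of partner A at -5.8 eV at B3LYP-D3(BJ)/def2-SVP and the LUMO of partner B at -2.5 eV at B3LYP-D3(BJ)/def2-SVP. The gap from the HOMO of partner A to the LUMO of partner B at B3LYP-D3(BJ)/def2-SVP, 3.2 eV, is smaller than the gap from the HOMO of partner B to the LUMO of partner A at B3LYP-D3(BJ)/def2-SVP, 7.9 eV. What does it cost to reach the shape of the transition state? The electronic distortion energy of partner B at B3LYP-D3(BJ)/def2-SVP in the gas phase, 19.8 kcal/mol, is smaller than that of partner A, 29.4 kcal/mol. The 29.4 kcal/mol of electronic energy to distort partner A, the 19.8 kcal/mol of electronic energy to distort partner B and the electronic interaction energy of -34.2 kcal/mol between them add up to the barrier of 15.0 kcal/mol in electronic energy above the separated molecules at B3LYP-D3(BJ)/def2-SVP in the gas phase. Between the two ends of the step lies a reaction energy of -2.7 kcal/mol at M06-2X/def2-TZVP//B3LYP-D3(BJ)/def2-SVP in the gas phase, in electronic energy, between the separate, relaxed molecules of the two sides. For the climb itself, the calculation gives a barrier of 17.7 kcal/mol at M06-2X/def2-TZVP//B3LYP-D3(BJ)/def2-SVP in the gas phase, in electronic energy, above the separated molecules. The blind forecast of 24.0 kcal/mol for the barrier in electronic energy above the separated molecules at M06-2X/def2-TZVP//B3LYP-D3(BJ)/def2-SVP in the gas phase was 6.3 kcal/mol too high.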